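In `F[C:7][Cl:5]` the carbon C7 bears two halogens, a fluorine and Cl5, and no hydrogen. In `C[SiH:1](C)c1cccc(F)c1` the silicon Si1 bears two methyl groups, a benzene ring with a fluorine on it, and H1, the one hydrogen on the silicon. The whole step as drawn is `F[C:7][Cl:5].C[SiH:1](C)c1cccc(F)c1>>C[Si:1](C)(c1cccc(F)c1)[C@@H:7](F)[Cl:5]`. As drawn, from left to right, this step is an insertion of a singlet carbene into the Si-H bond of a hydrosilane. Partner A is `F[C:7][Cl:5]`, which bears Cl5 and C7, and partner B is `C[SiH:1](C)c1cccc(F)c1`, which bears Si1 and H1.

Setting the two sides against each other settles the bookkeeping. Two bonds form, C7-Si1 and C7-H1, and one breaks, Si1-H1. On the product side C7 holds the fluorine, Cl5, the former H1 and Si1, and the methyl groups and the ring stay on Si1. So H1 leaves silicon for carbon, and C7 becomes the new neighbour of Si1.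

How far apart do these three atoms stand on the way there? The bond that breaks begins with Si1-H1 at 1.49 Å at the reactant end of the path. The product has C7-Si1 at 1.92 Å at the product end of the path and C7-H1 at 1.10 Å. Between those ends, the optimised structure has 2.30 Å for C7-Si1 and 1.74 Å for C7-H1 and 1.56 Å for Si1-H1 at the transition state.

How far has each bond come in terms of bonding? The bond orders are of Wiberg's kind, in the IAO basis and the charges are IAO charges, at B3LYP-D3(BJ)/def2-SVP. For the two new bonds, the bond order of C7-Si1 at the transition state, 0.34, and that of C7-H1, 0.32, are about the same. The bond that breaks retains a bond order of 0.59 for Si1-H1 at the transition state. For the two bonds at H1, C7-H1 stands at 34% of its change in bond order, and Si1-H1 stands at 36% of its change in bond order. At the transition state, Si1-H1 and C7-H1 are about equally far along.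

Where does this point lie between the two ends of the path? On average the three forming and breaking bonds stand at 37% of their change in bond order at the transition state, and this is an early transition state. The path has a single stage.

Which partner gives electrons as the new bonds grow? For the frontier orbitals, the gap from the HOMO of partner A to the LUMO of partner B at B3LYP-D3(BJ)/def2-SVP, 6.8 eV, is larger than the gap from the HOMO of partner B to the LUMO of partner A at B3LYP-D3(BJ)/def2-SVP, 3.8 eV. Turning to the atoms, the carbon has 0.09 e on C7 at the reactant end of the path beside 0.03 e on C7 at the transition state. The silicon has 0.95 e on Si1 at the reactant end of the path beside 1.02 e on Si1 at the transition state. The migrating hydrogen has -0.15 e on H1 at the reactant end of the path beside -0.07 e on H1 at the transition state.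

How high is the barrier? The level is ωB97M-V/def2-TZVP//B3LYP-D3(BJ)/def2-SVP in the gas phase, the energies are given in electronic energy and a barrier is counted from the separated molecules, unless something else is named. The climb comes out as a barrier of 4.0 kcal/mol at ωB97M-V/def2-TZVP//B3LYP-D3(BJ)/def2-SVP in the gas phase, in electronic energy, above the separated molecules.

What does it cost to bend each partner into shape? Here the electronic distortion energy of partner B at B3LYP-D3(BJ)/def2-SVP in the gas phase, 5.4 kcal/mol, is larger than that of partner A, 0.5 kcal/mol. Set against that cost is an electronic interaction energy of -4.2 kcal/mol between the two distorted partners at the transition state at B3LYP-D3(BJ)/def2-SVP in the gas phase.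

Where does the step end? The calculation places the end of the step at a reaction energy of -72.1 kcal/mol at ωB97M-V/def2-TZVP//B3LYP-D3(BJ)/def2-SVP in the gas phase, in electronic energy, between the separate, relaxed molecules of the two sides.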